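`[N-:5]=[N+:1]=[O:4].CC(C)(C)OC(=O)[CH:8]=[CH2:9]>>CC(C)(C)OC(=O)[C@@H:8]1[N:5]=[N:1][O:4][CH2:9]1`

`[N-:5]=[N+:1]=[O:4].CC(C)(C)[CH:8]=[CH2:9]>>CC(C)(C)[C@H:8]1[N:5]=[N:1][O:4][CH2:9]1`

The two reactions drawn here belong to one class: read from left to right, each is a 1,3-dipolar cycloaddition of nitrous oxide to an alkene.

A single group separates the two structures: C8 of the alkene carries a tert-butoxycarbonyl group in the tert-butoxycarbonyl member and a tert-butyl group in the tert-butyl member. All other atoms of the two reactions are the same. Nitrous oxide is a chain of three atoms, with N1 in the centre, a formal positive charge on N1 and a formal negative charge on the terminal atom N5; O4 stands at the other end. Each alkene has a terminal double bond, C9-C8, in which C9 is an unsubstituted methylene end and C8 bears one hydrogen and the varied group. In both reactions, two bonds form: O4-C9 joins the oxygen end of nitrous oxide to the methylene end, and N5-C8 joins the terminal nitrogen to the substituted carbon. O4-N1 drops to a single bond, and so does C9-C8. The varied group sits directly on C8, an atom that gains a bond. Each product is a five-membered ring running C8, N5, N1, O4, C9, with a double bond between N5 and N1 and the varied group on C8.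

No structure is optimised anew for either level: the geometries are those of B3LYP-D3(BJ)/def2-SVP; the kind of energy and the medium stay the same throughout: electronic energy, in the gas phase; both members' barriers are counted from the separated molecules; at 1.0 kcal/mol or less a gap counts as too close to call.

For the tert-butoxycarbonyl member the barrier at B3LYP-D3(BJ)/def2-SVP is 22.7 kcal/mol, for the tert-butyl member it is 23.6 kcal/mol; with 0.9 kcal/mol between the two, the barriers are too close to call.

The barriers at ωB97M-V/def2-TZVP are 27.2 kcal/mol for the tert-butoxycarbonyl member and 29.1 kcal/mol for the tert-butyl member: the tert-butoxycarbonyl member has the lower barrier, by 1.9 kcal/mol.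

Going from B3LYP-D3(BJ)/def2-SVP to ωB97M-V/def2-TZVP, the barrier of the tert-butoxycarbonyl member moves by +4.5 kcal/mol, that of the tert-butyl member by +5.5 kcal/mol; the tert-butyl member's barrier less the tert-butoxycarbonyl member's makes a gap of +0.9 kcal/mol before the change and of +1.9 kcal/mol after, a move of 1.0 kcal/mol.

With 214 pairs of 201 reactions of this class counted, a single barrier moves by a median of 5.4 kcal/mol, the gap of a pair by a median of 0.4 kcal/mol, signs left aside; eight of ten gaps stay within 0.9 kcal/mol; where the gap is called at B3LYP-D3(BJ)/def2-SVP, in 120 pairs, the order holds at ωB97M-V/def2-TZVP in 100, turns in none and is too close to call in 20; this pair is among those counted.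

Where a further pair of the class comes in, the estimate of the gap at ωB97M-V/def2-TZVP is the gap at B3LYP-D3(BJ)/def2-SVP, to within 0.9 kcal/mol in eight cases of ten; the barriers themselves move at least twice as far: 5.4 kcal/mol in the median against 0.4 kcal/mol; what is counted is what the change of level does to a pair's gap, not the error of either level.

For this pair the gap's move is 1.0 kcal/mol: beyond the 0.9 kcal/mol that covers eight cases of ten; at B3LYP-D3(BJ)/def2-SVP the two are too close to call; at ωB97M-V/def2-TZVP the tert-butoxycarbonyl member has the lower barrier.

How often such an estimate holds was counted on some computed cases of the class; for further cases it may hold less often.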